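Which groups sit on the reacting atoms in `CO[C:6](=O)[C@:4]1(C)[CH:1]=[CH:9][C:5](c2cccnc2)=[CH:7]1>>CO[C:6](=O)[C@H:1]1[C:4](C)=[CH:7][C:5](c2cccnc2)=[CH:9]1`? C4 bears a methyl group and the methyl ester group, joined through its carbonyl carbon C6. C4 has no hydrogen, and its four neighbours are C6, the methyl carbon, C1 and C7. C1, the atom that receives C6, bears one hydrogen. Its other ring neighbour is C9, which also bears one hydrogen. Next to C9 stands C5, which bears a pyridyl group joined at the position meta to the pyridine nitrogen. C7 bears one hydrogen and links C5 to C4.

The step drawn here, read from left to right, is a [1,5]-sigmatropic shift of an acyl group around a cyclopentadiene ring.

What is each molecule? The reactant is a cyclopentadiene with five ring carbons, in the order C4, C1, C9, C5, C7. C4 is its one saturated ring atom and a stereocentre, and double bonds join C1 to C9 and C5 to C7. The product is a cyclopentadiene too, with five ring carbons in the order C1, C4, C7, C5, C9. Its saturated ring atom is C1, a stereocentre that bears the hydrogen and the ester group, and double bonds join C4 to C7 and C5 to C9.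

Which bonds are made and lost? C6-C1 forms and C6-C4 breaks. One bond forms and one breaks, and both end at C6, so the ester group passes from C4 to its ring neighbour C1. C6 keeps its two oxygen atoms throughout.

What becomes of the ring double bonds? C1-C9 drops to a single bond, and C5-C7 drops to a single bond. C4-C7 rises to a double bond, and C9-C5 rises to a double bond. C1 and C4 are joined by a single bond in both structures.

What stays in place? The methyl group stays on C4, and the pyridyl group stays on C5. C1, C7 and C9 each keep their hydrogen, so no hydrogen moves. C5 has a new double-bond partner, C9 in place of C7. C7, the other ring neighbour of C4, bears no ester group at either end of the step. The stereocentre at C4 is gone in the product, and the one at C1 is new.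

Counted from the minimum at the reactant end of the path, the energies are electronic, at B3LYP-D3(BJ)/def2-SVP in the gas phase; how far a bond has come is measured by the share made of its change in Wiberg bond order from end to end of the path. 28.1 kcal/mol is the barrier, -3.8 kcal/mol the reaction energy. The saddle point in numbers: C6-C1 1.90 Å (bond order 0.42) and C6-C4 1.91 Å (bond order 0.42). At the saddle point the two forming and breaking bonds have come 49% of their way on the mean; its class, 184 steps computed alike, has a median of 49%, with eight of ten from 48% to 52%: this step lies at that median. Up to a reaction energy of -2.7 kcal/mol, their median, these steps make up the half with the lower reaction energies, with saddle points at a median of 49%; the other half at 50%: within a point of each other: in this class the two halves do not part; this step is of the half with the lower reaction energies. Three classes computed alike, in the order of their median reaction energies, each with that median and with the median of how far the bonds have come at its saddle points: 35 steps of the kind a 1,3-dipolar cycloaddition of a nitrile ylide to an imine: -56.2 kcal/mol, 26%; 206 steps of the kind a propargyl Claisen-type [3,3]-sigmatropic rearrangement to an allene: -23.6 kcal/mol, 39%; this step's own class, 184 steps: -2.7 kcal/mol, 49%. A next step of this step's class has 3 points to allow for around the class's median: eight of ten or more of its steps keep within that.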